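The reaction as drawn is the place to begin: `C/[CH:7]=[CH:1]/[CH:5]=[CH:2]/C#N.CC(=O)[C:8]#[CH:6]>>CC(=O)[C:8]1=[CH:6][C@H:7](C)[CH:1]=[CH:5][C@@H:2]1C#N`. A cyano group sits on C2 and a methyl group on C7, at the two ends of the chain C7, C1, C5, C2. On the other partner an acetyl group sits on C8, and C6 carries a hydrogen. Which bonds must change? C7-C6 and C2-C8 form, C1-C5 rises to a double bond, and C7-C1 and C5-C2 drop to single bonds. C6-C8, a triple bond as drawn, ends as a double bond. The new bond C2-C8 joins the carbon that bears the cyano group to the carbon that bears the acetyl group. The drawn product holds a six-membered ring with two double bonds.

The step drawn here, read from left to right, is a Diels-Alder reaction with an alkyne as the dienophile.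

Turning an acyl group about its bond to the alkyne carbon can give more than one saddle point, and only one of them is given here, so its barrier is not shown to be the lowest; in a check of twelve reactions of ester and ketone alkynes (b3lyp-d3bj with def2-svp, three starts each, one group turned) two or three were found, the next about as high as the lowest on ten.

How high should the climb be, judged from the structures alone? The forecaster reasoned that both partners were electron-poor. A mismatch of that kind should weaken the orbital interaction and raise the barrier. The forecaster thought alkynes poorer dienophiles than comparable alkenes because the new bonds would form to a linear carbon that had to bend. The forecaster judged the orientation joining C8 to C2 to be the less favoured one, and it expected this path to lie above the alternative. The diene would also have to take up its s-cis form at a further cost. And the energy of the whole step? The forecaster expected the trade of two pi bonds for two sigma bonds to release energy, and it expected the lost conjugation of the diene and the nitrile to offset part of that.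

Now, what exactly is meant by the barrier? To fix the terms, here the level is ωB97M-V/def2-TZVP//B3LYP-D3(BJ)/def2-SVP in the gas phase, energies are told in electronic energy and a barrier is measured from the separated molecules, save where something else is named. The calculation arrives at a barrier of 19.4 kcal/mol at ωB97M-V/def2-TZVP//B3LYP-D3(BJ)/def2-SVP in the gas phase, in electronic energy, above the separated molecules. The blind forecast of 26.0 kcal/mol for the barrier in electronic energy above the separated molecules at ωB97M-V/def2-TZVP//B3LYP-D3(BJ)/def2-SVP in the gas phase proved 6.6 kcal/mol too high.

Is a bare electronic figure enough? Zero-point energy is the vibrational energy that a molecule keeps even at absolute zero. With that term included, the saddle point stands at a barrier of 20.6 kcal/mol at ωB97M-V/def2-TZVP//B3LYP-D3(BJ)/def2-SVP in the gas phase, in electronic energy with zero-point energy, above the separated molecules. What does enthalpy make of it? Next comes a barrier of 20.0 kcal/mol at ωB97M-V/def2-TZVP//B3LYP-D3(BJ)/def2-SVP in the gas phase, in enthalpy, above the separated molecules. And free energy, the kind a sceptic asks for next? The harmonic treatment brings a barrier of 33.5 kcal/mol at ωB97M-V/def2-TZVP//B3LYP-D3(BJ)/def2-SVP in the gas phase, in free energy (harmonic, 1 atm), above the separated molecules. The low modes are a separate choice, and the treatment after Grimme brings a barrier of 34.1 kcal/mol at ωB97M-V/def2-TZVP//B3LYP-D3(BJ)/def2-SVP in the gas phase, in free energy (low modes after Grimme, 1 atm), above the separated molecules. The standard state is a choice as well, and the harmonic figure for it becomes a barrier of 31.6 kcal/mol at ωB97M-V/def2-TZVP//B3LYP-D3(BJ)/def2-SVP in the gas phase, in free energy (harmonic, 1 M), above the separated molecules. The same choice with the Grimme treatment yields a barrier of 32.2 kcal/mol at ωB97M-V/def2-TZVP//B3LYP-D3(BJ)/def2-SVP in the gas phase, in free energy (low modes after Grimme, 1 M), above the separated molecules.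

Keep the geometries and change the level: what then? On the geometries optimised at B3LYP-D3(BJ)/def2-SVP, the saddle point's and those of the minima on both sides, the barrier in electronic energy above the separated molecules in the gas phase comes to 12.8 kcal/mol at B3LYP-D3(BJ)/def2-SVP, 11.8 kcal/mol at B3LYP-D3(BJ)/6-31G(d), 15.7 kcal/mol at B3LYP-D3(BJ)/def2-TZVP and 19.4 kcal/mol at ωB97M-V/def2-TZVP. One pair deserves a direct look: set against B3LYP-D3(BJ)/def2-SVP, B3LYP-D3(BJ)/def2-TZVP//B3LYP-D3(BJ)/def2-SVP raises the barrier, counted from the separated molecules, by 2.9 kcal/mol; both barriers are in electronic energy in the gas phase.

Does a continuum solvent move the barrier? Here at B3LYP-D3(BJ)/def2-SVP, in electronic energy, a conductor-like polarizable continuum model of acetonitrile in place of the gas phase moves the barrier, counted from the separated molecules, by 0.9 kcal/mol: the two values count as about the same. With a second model of that solvent, at B3LYP-D3(BJ)/def2-SVP, in electronic energy, the SMD (solvation model based on density) continuum model of acetonitrile in place of the gas phase moves the barrier, counted from the separated molecules, by 1.0 kcal/mol: the two values count as about the same. Turning to the other solvent, at B3LYP-D3(BJ)/def2-SVP, in electronic energy, a conductor-like polarizable continuum model of toluene in place of the gas phase moves the barrier, counted from the separated molecules, by 0.6 kcal/mol: the two values count as about the same. With its second model, at B3LYP-D3(BJ)/def2-SVP, in electronic energy, the SMD (solvation model based on density) continuum model of toluene in place of the gas phase raises the barrier, counted from the separated molecules, by 1.3 kcal/mol.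

Where does the step lead? The step delivers a -56.8 kcal/mol reaction energy at ωB97M-V/def2-TZVP//B3LYP-D3(BJ)/def2-SVP in the gas phase, in electronic energy, between the minima at the two ends of the path. It also shows a -55.0 kcal/mol reaction energy at B3LYP-D3(BJ)/def2-SVP in the gas phase, in electronic energy, between the minima at the two ends of the path. It further shows a -61.5 kcal/mol reaction energy at ωB97M-V/def2-TZVP//B3LYP-D3(BJ)/def2-SVP in the gas phase, in electronic energy, between the separate, relaxed molecules of the two sides. The blind forecast of -45.0 kcal/mol for the reaction energy in electronic energy between the separate, relaxed molecules of the two sides at ωB97M-V/def2-TZVP//B3LYP-D3(BJ)/def2-SVP in the gas phase proved 16.5 kcal/mol too high.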